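Three bonds have to be made or broken in `C[C:10]1=[C:5](C2CCCC2)[CH2:1][CH:7]=[CH:9][CH2:6]1>>C[c:10]1[c:5](C2CCCC2)[cH:1][cH:7][cH:9][cH:6]1.[H][H]`: H1-H6, H1-C1 and C6-H6. The step drawn here, read from left to right, is a loss of dihydrogen from a cyclohexa-1,4-diene to an arene. Which molecule are you looking at on the left? The diene `C[C:10]1=[C:5](C2CCCC2)[CH2:1][CH:7]=[CH:9][CH2:6]1` is a six-membered carbon ring with two double bonds as drawn, C5-C10 and C9-C7. Where do these two bonds stand in relation to the reacting carbons? C1 and C6 lie opposite each other in the ring, with C5 and C10 along one side and C7 and C9 along the other. Each of C1 and C6 is a methylene carbon: C1 bears H1 and a second hydrogen, and C6 bears H6 and a second hydrogen. What else sits on the ring? C10 bears a methyl group and C5 a cyclopentyl group. Now make the changes. H1-C1 and C6-H6 break, H1-H6 forms, and you have dihydrogen `[H][H]`. What is new in the arene `C[c:10]1[cH:6][cH:9][cH:7][cH:1][c:5]1C1CCCC1`? It has a benzene ring, in which C1 and C6 each bear one hydrogen, and C1-C5, C1-C7, C10-C6 and C6-C9 gain double-bond character.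

Geometries from B3LYP-D3(BJ)/def2-SVP; on them electronic energies in the gas phase, barriers from the reactant at its lowest located minimum. This step's barrier reads 49.8 kcal/mol at M06-2X/def2-TZVP and 48.8 kcal/mol at ωB97M-V/def2-TZVP, a move by -1.0 kcal/mol. Eight of ten of the 100 steps of its class computed alike show a move between -1.0 kcal/mol and -0.4 kcal/mol, with a median of -0.8 kcal/mol: this step lies at the lower edge of that span. For a next step of this class computed alike, add the class's median to its barrier at M06-2X/def2-TZVP and allow 0.4 kcal/mol either way for the barrier at ωB97M-V/def2-TZVP: in the class itself that held for eight of ten or more of the steps. Taken as it is, this step's barrier at M06-2X/def2-TZVP misses the one at ωB97M-V/def2-TZVP by 1.0 kcal/mol; with the median added the sum reads 49.0 kcal/mol and misses by 0.2 kcal/mol: within the allowance. This step is itself among the 100 steps counted.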